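What does exchanging the 4-bromophenyl group on the alkyne for a pentafluorophenyl group do to the barrier of the cycloaddition `Cl[C:7]#[N+:6][N-:8]c1ccccc1.Fc1c(F)c(F)c([C:2]#[CH:5])c(F)c1F>>Fc1c(F)c(F)c(-[c:2]2[n:8](-c3ccccc3)[n:6][c:7](Cl)[cH:5]2)c(F)c1F`?

The first partner, `Cl[C:7]#[N+:6][N-:8]c1ccccc1`, carries chlorine on C7 and a phenyl ring on N8, with N6 between them. The second partner is `[CH:5]#[C:2]c1c(F)c(F)c(F)c(F)c1F` in one member and `[CH:5]#[C:2]c1ccc(Br)cc1` in the other. In both, C5 bears a hydrogen and C2 bears the aryl group. Two bonds form, C7-C5 and N8-C2, and these close a ring of five atoms. The group that varies stands on C2, an atom that gains a bond, and its neighbour across the forming bond is N8 with its phenyl ring.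

The forecaster reasoned that the filled orbital of the first partner would meet the empty orbital of the alkyne. It expected a ring that pulls electron density out of the triple bond to lower that empty orbital, and so to lower the barrier. The forecaster judged that five fluorines would pull harder than one bromine. It also expected the two ortho fluorines to add some repulsion against the phenyl ring on N8 as N8-C2 forms, but it judged that this would eat into the gain without reversing it. The forecaster concluded that the pentafluorophenyl member would have the lower barrier, and it put a figure on the gap.

Unless something else is named, an energy here is an electronic energy at ωB97M-V/def2-TZVP on geometries from B3LYP-D3(BJ)/def2-SVP in the gas phase, and a barrier is counted from the separated molecules. On the order of the two members, the blind forecast that the pentafluorophenyl member would have the lower barrier holds: the barrier in electronic energy above the separated molecules at ωB97M-V/def2-TZVP//B3LYP-D3(BJ)/def2-SVP in the gas phase for the 4-bromophenyl member, 2.4 kcal/mol, is higher than that for the pentafluorophenyl member, 1.2 kcal/mol. The blind forecast of 2.0 kcal/mol for the gap by which the pentafluorophenyl member would lie below the other, both barriers taken in electronic energy above the separated molecules at ωB97M-V/def2-TZVP//B3LYP-D3(BJ)/def2-SVP in the gas phase, came out 0.8 kcal/mol too large, which counts as a hit. In the calculation, the barrier in electronic energy above the separated molecules at ωB97M-V/def2-TZVP//B3LYP-D3(BJ)/def2-SVP in the gas phase of the 4-bromophenyl member lies 1.2 kcal/mol above that of the pentafluorophenyl member.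

Next come the two transition states. Bond orders are Wiberg bond orders in the IAO basis, at B3LYP-D3(BJ)/def2-SVP. The group stands on C2. The bond to ask about is N8-C2, then C7-C5 at the end that bears the hydrogen, and then how evenly the two change. The two members are about the same in the mean share of their change in bond order that the two forming bonds have made, the share of its change in bond order that C7-C5 has made, the share of its change in bond order that N8-C2 has made and the synchronicity, all at the transition state. On position along the path, the transition state is early in both members.

The step ends in the products `Fc1c(F)c(F)c(-c2cc(Cl)nn2-c2ccccc2)c(F)c1F` and `Clc1cc(-c2ccc(Br)cc2)n(-c2ccccc2)n1`, and there the reaction energy in electronic energy between the separate, relaxed molecules of the two sides at ωB97M-V/def2-TZVP//B3LYP-D3(BJ)/def2-SVP in the gas phase for the pentafluorophenyl member, -116.6 kcal/mol, and that for the 4-bromophenyl member, -116.1 kcal/mol, are about the same. Finally, in the calculation, the barrier in electronic energy above the separated molecules at B3LYP-D3(BJ)/def2-SVP in the gas phase for the 4-bromophenyl member, -3.4 kcal/mol, is higher than that for the pentafluorophenyl member, -5.5 kcal/mol.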